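`FC(F)(F)c1cccc(C[C:4]#[CH:1])c1.C[S:2][OH:8]>>C[S@@:2]([C:4](Cc1cccc(C(F)(F)F)c1)=[CH2:1])=[O:8]`

`CCOC[C:4]#[CH:1].C[S:2][OH:8]>>CCOC[C:4](=[CH2:1])[S@@:2](C)=[O:8]`

One class holds both reactions shown: taken from left to right as drawn, either one is a syn addition of a sulfenic acid to an alkyne over five centres, giving the vinyl sulfoxide.

One group separates the two reactions: the 3-(trifluoromethyl)phenyl member carries a 3-(trifluoromethyl)phenyl ring at the position where the ethoxy member carries an ethoxy group. On the left-hand side of each reaction stand two molecules. One is a terminal alkyne, with its triple bond between C1 and C4, a hydrogen on C1 and a methylene carbon on C4. The other is the sulfenic acid, the same in both members, in which S2 bears a methyl group and O8, and O8 bears H8. On the right-hand side of each reaction stands one molecule, the vinyl sulfoxide. Two bonds are new there, C1-H8 and C4-S2, and O8-H8 is gone. C1-C4 is drawn as a double bond on the right-hand side, and the sulfur-oxygen bond, drawn single on the left-hand side, is drawn double on the right-hand side. The changed group stands on the methylene carbon on both sides of each reaction. It sits on no atom whose bonds change and next to none: the methylene carbon lies between it and C4. In the 3-(trifluoromethyl)phenyl member a ring carbon is joined to the methylene carbon, with the trifluoromethyl group meta to that position on the ring; in the ethoxy member the ether oxygen is joined to it.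

Right-hand side less left-hand side, taken between the separate, relaxed molecules of the two sides: that is either member's reaction energy; which member has the lower, that is the more negative, reaction energy is said only for differences above 1.0 kcal/mol; only the medium changes; the reaction energies stay electronic and at B3LYP-D3(BJ)/def2-SVP; the four numbers rest on the structures optimised in the gas phase.

For the reaction energy in the gas phase the calculation returns -29.1 kcal/mol for the 3-(trifluoromethyl)phenyl member and -29.7 kcal/mol for the ethoxy member: too close to call, the difference being 0.6 kcal/mol.

The 3-(trifluoromethyl)phenyl member's reaction energy in a conductor-like polarizable continuum model of acetonitrile amounts to -27.3 kcal/mol, the ethoxy member's to -28.5 kcal/mol: the ethoxy member is lower in reaction energy by 1.2 kcal/mol.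

Subtracting the 3-(trifluoromethyl)phenyl member's reaction energy from the ethoxy member's gives the energy of a formal exchange: the ethoxy member's reaction forwards, the 3-(trifluoromethyl)phenyl member's backwards.

Putting the conductor-like model of acetonitrile in place of the gas phase shifts the 3-(trifluoromethyl)phenyl member's reaction energy by +1.8 kcal/mol and the ethoxy member's by +1.2 kcal/mol; that takes the difference from -0.6 kcal/mol to -1.2 kcal/mol: a change of 0.6 kcal/mol.

In this class, where 217 pairs of 172 reactions are counted, this change of medium shifts a reaction energy by 0.7 kcal/mol and the difference within a pair by 0.5 kcal/mol, median sizes; in eight pairs out of ten the difference changes by at most 0.9 kcal/mol; 144 pairs can be ranked in the gas phase, and in the conductor-like model of acetonitrile the ranking is unchanged in 133, reversed in none and lost, as too close, in 11; this pair was itself counted.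

If the pair is a new one of this class, take the difference as it stands in the gas phase and use that value in the conductor-like model of acetonitrile: eight pairs out of ten stay within 0.9 kcal/mol; the ranking is kept in 133 of 144 ranked pairs; the 0.5 kcal/mol of a difference compares with 0.7 kcal/mol for a reaction energy on its own: larger, though not double; agreement between the two settings is counted; the accuracy of the continuum model is a separate matter.

Carried over unchanged, this pair's difference would be off by 0.6 kcal/mol, within the 0.9 kcal/mol allowed; in the gas phase no lower member can be named, while in the conductor-like model of acetonitrile the ethoxy member lies lower.

How often such an estimate holds was counted on some computed cases of the class; for further cases it may hold less often.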